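I begin with what is drawn. The reactant is `O=[C:1](O[CH:6]=[CH2:9])[O:2]O`. C1 is a carbonyl carbon with three oxygens on it. One of them is O2, which carries a hydroxyl group. Another is the ring-to-be oxygen that ties C1 to the vinyl carbon C6. C6 is double-bonded to the terminal methylene carbon C9. I note that the same molecule is labelled a second way for the other channel, `C=[CH:6][O:4][C:1](=O)[O:2]O`, where the oxygen between C6 and C1 is called O4.

Now the fork. Both channels share one event: C1-O2 breaks. In channel 1, written `O=[C:1](O[CH:6]=[CH2:9])[O:2]O>>O=[C:1]1O[CH:6]1[CH2:9][O:2]O`, C6-C1 forms and C9-O2 forms, and C6-C9 drops to a single bond. C6, C1 and the bridging oxygen then make a three-membered ring in the product, with the hydroperoxy group on C9. In channel 2, written `C=[CH:6][O:4][C:1](=O)[O:2]O>>O=[C:1]=[O:4].C=[CH:6][O:2]O`, C6-O2 forms and C6-O4 breaks. Two molecules result, `O=C=O` and `C=COO`. In each channel the reacting atoms make a ring of four atoms at the saddle point.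

What would one say from the structures alone? The forecaster reasoned that channel 2 would be helped by the release of a very stable small molecule. It thought the shift of the vinyl carbon from one oxygen to the other would be awkward, but it expected the weak bond next to the peroxide to ease it. The forecaster judged that channel 1 would pay for closing a small ring bearing a carbonyl and for giving up the vinyl double bond. The forecaster expected that channel 2 would have the lower barrier, with a clear gap between the two.

I commit to looking at the saddle points one at a time. A word on the measures I use: the charges are IAO charges and the bond orders are of Wiberg's kind, in the IAO basis, at B3LYP-D3(BJ)/def2-SVP on the data set's geometries.

Channel 1. On its two forming bonds: C6-C1 stands at 52% of its change in bond order at the transition state of channel 1, and C9-O2 stands at 50% of its change in bond order. The calculation adds that at the transition state of channel 1, C6-C1 and C9-O2 are about equally far along. The breaking bond comes next: C1-O2 stands at 51% of its change in bond order at the transition state of channel 1. At the carbonyl carbon and the departing oxygen the calculation gives a charge of 0.61 e on C1 and a charge of -0.23 e on O2.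

Channel 2. On the bonds at the migrating carbon: C6-O2 stands at 42% of its change in bond order at the transition state of channel 2, and C6-O4 stands at 57% of its change in bond order. The calculation finds that C6-O4 is further along than C6-O2 at the transition state of channel 2. The shared bond: C1-O2 stands at 35% of its change in bond order at the transition state of channel 2. The charges I want are a charge of 0.65 e on C1 and a charge of -0.41 e on O4. On where both saddle points stand: the transition state is central in both channels.

Now I need energies. The convention: barriers are counted from the reactant as the data set optimised it on its own; unless something else is named they are given in electronic energy, in the gas phase, at B3LYP-D3/TZVP. The energies are the RGD1 data set's own, at B3LYP-D3/TZVP; the set assigned each saddle point to its reaction with a trained classifier and reports no path followed from any of them at a DFT level; bond orders and charges are ours, at B3LYP-D3(BJ)/def2-SVP on the data set's geometries.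

The two sides of each channel come before the barriers. The calculation finds that the reaction energy in electronic energy at B3LYP-D3/TZVP in the gas phase (between the molecules of the two sides, each as the data set optimised it on its own) on channel 1, 24.5 kcal/mol, is higher than that on channel 2, -11.7 kcal/mol.

The barriers. On the two barriers side by side: the blind forecast that channel 2 would have the lower barrier holds: the barrier in electronic energy at B3LYP-D3/TZVP in the gas phase (above the reactant as the data set optimised it on its own) on channel 1, 78.3 kcal/mol, is higher than that on channel 2, 59.4 kcal/mol. The calculation gives the gap directly: the barrier in electronic energy at B3LYP-D3/TZVP in the gas phase (above the reactant as the data set optimised it on its own) of channel 2 lies 18.9 kcal/mol below that of channel 1. On the size of that gap: the blind forecast of 12.0 kcal/mol for the gap by which channel 2 would lie below the other, both barriers taken in electronic energy at B3LYP-D3/TZVP in the gas phase (above the reactant as the data set optimised it on its own), came out 6.9 kcal/mol too small. The verdict of the calculation is that channel 2 is favoured over channel 1, of the channels that the data set holds from this reactant.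

One bond is common to both channels, and I can set it side by side: the share of its change in bond order that C1-O2 has made at the transition state of channel 2, 35%, is smaller than that at the transition state of channel 1, 51%. Does the share of C1-O2 at the transition state go along with the barrier here? In this pair the lower barrier in electronic energy at B3LYP-D3/TZVP in the gas phase goes with the smaller share of its change in bond order that C1-O2 has made at the transition state.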